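`C/[CH:9]=[C:5](\N)[CH:4]=O`

C9-H4 forms and C4-H4 breaks in this step: `C/[CH:9]=[C:5](\N)[CH:4]=O>>C[CH2:9][C:5](N)=[C:4]=O`. What changes in this step is this: a carbon-hydrogen bond forms, a carbon-hydrogen bond breaks, a carbon-carbon single bond becomes a double bond and a carbon-carbon double bond becomes a single bond; the class of this step holds steps that start from one molecule, taken from a public data set and computed anew, that share one pattern of such changes with it. In the steps of one class the same bonds change and the same ones share an atom; the members have at most 8 non-hydrogen atoms.

What is the reactant? It is an amino aldehyde on a chain of four carbons. C4 is the aldehyde carbon: it bears the oxygen and H4, and a single bond joins it to C5. C5 bears the amino group and has a double bond to C9. C9 bears a methyl group and one hydrogen.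

Which atoms does the hydrogen connect? H4 starts on C4 and ends on C9, and C5 stands between these two carbons. At the saddle point the reacting atoms H4, C4, C5 and C9 form a ring of four atoms.

What happens to the carbon-carbon bonds? C5-C9 drops to a single bond. C5-C4 rises to a double bond.

What is new in the product? It is a ketene with the amino group on C5: C4 bears no hydrogen and has two double bonds, one to C5 and one to oxygen, and C9 is a methylene carbon with the former H4 as one of its two hydrogens.

Both barriers are electronic energies in the gas phase, counted from the minimum at the reactant end of the path, on geometries from B3LYP-D3(BJ)/def2-SVP. From B3LYP-D3(BJ)/def2-SVP to ωB97M-V/def2-TZVP this step's barrier goes from 68.7 kcal/mol to 71.9 kcal/mol: by +3.2 kcal/mol. Among the 194 steps of its class computed alike the median move is +2.6 kcal/mol; between +1.6 kcal/mol and +4.5 kcal/mol lie eight of ten: this step lies inside that span. For a next step computed alike expect the barrier at ωB97M-V/def2-TZVP within 1.9 kcal/mol of its barrier at B3LYP-D3(BJ)/def2-SVP plus the class's median: it held in eight of ten or more of these steps. For this step the sum of 68.7 kcal/mol and the median is 71.3 kcal/mol; the barrier at ωB97M-V/def2-TZVP is 71.9 kcal/mol, 0.6 kcal/mol away, within the allowance; without the median the distance is 3.2 kcal/mol. This step is one of the 194 steps counted.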